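`C=[C:6](C)[CH:4](C[C:1](O)=[O:7])[NH2:9]`

C4 of the reactant bears one hydrogen and an amino group, whose nitrogen is N9 and one of whose hydrogens is H9; its carbon neighbours are C6, which carries a methyl group and a double bond to a terminal methylene, and a methylene carbon that leads on to C1, the carbon of a carboxylic acid group with O7 as its carbonyl oxygen: `C=[C:6](C)[CH:4](C[C:1](O)=[O:7])[NH2:9]>>[H]/[N:9]=[CH:4]/C[C:1](O)([OH:7])[C:6](=C)C`. A class here gathers steps in which the same bonds change; in this step a carbon-carbon bond forms, a hydrogen-oxygen bond forms, a carbon-carbon bond breaks, a hydrogen-nitrogen bond breaks, a carbon-nitrogen single bond becomes a double bond and a carbon-oxygen double bond becomes a single bond; its fellow members are steps that start from one molecule, from a public data set, recomputed here. The sorting looks at the changing bonds and at which of them share an atom, at nothing beyond in the molecule; the members hold up to 10 non-hydrogen atoms.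

The reactant is a single open-chain beta-amino acid. The C4-C6 bond breaks and the C1-C6 bond forms, which puts the carbon with the methyl group and the terminal methylene on the former carboxylic carbon. The N9-H9 bond breaks and the O7-H9 bond forms, with the hydrogen ending on the former carbonyl oxygen. At the saddle point C1, O7, H9, N9, C4 and C6 form a ring of six atoms. What is new in the product is an imine and a carbon with two hydroxyl groups: C4-N9 rises to a double bond, leaving C4 and N9 with one hydrogen each, and C1-O7 drops to a single bond, leaving C1 with its two hydroxyl groups, the methylene carbon and C6.

Gas phase, electronic energies, barriers from the minimum at the reactant end of the path; the geometries come from B3LYP-D3(BJ)/def2-SVP. At B3LYP-D3(BJ)/def2-SVP this step's barrier is 71.3 kcal/mol, at ωB97M-V/def2-TZVP 75.5 kcal/mol: a move by +4.2 kcal/mol. In its class, 60 steps computed alike, the same change comes to +4.8 kcal/mol in the median and to between +2.3 kcal/mol and +8.0 kcal/mol in eight of ten: this step lies inside that span. Add the class's median to a barrier at B3LYP-D3(BJ)/def2-SVP: in eight of ten or more of these steps the sum lay within 3.2 kcal/mol of the barrier at ωB97M-V/def2-TZVP; on a next step of the class allow for as much. This step's own barriers, 71.3 kcal/mol at B3LYP-D3(BJ)/def2-SVP and 75.5 kcal/mol at ωB97M-V/def2-TZVP, differ by 4.2 kcal/mol; adding the median gives 76.1 kcal/mol and leaves 0.6 kcal/mol: within the allowance. This step is itself among the 60 steps counted.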